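The question is what barrier and what transition state the step `FC(F)/[C:1](=[CH:7]\COC[CH:4]=[CH2:2])[CH:9]=[CH2:6]>>FC(F)[C:1]1=[CH:9][CH2:6][CH2:2][C@@H:4]2COC[C@H:7]21` has.

The forecaster judged the diene and the vinyl group to be essentially unactivated. As drawn, from left to right, this step is an intramolecular Diels-Alder reaction. The diene is the chain C6, C9, C1, C7, with the difluoromethyl group on C1. The vinyl group C4, C2 is tied to C7 through a chain of three atoms: carbon, oxygen, carbon. Two bonds form, C7-C4 and C6-C2. C1-C9 rises to a double bond. C7-C1 drops to a single bond, and so do C9-C6 and C4-C2. The product holds a six-membered carbon ring fused to a five-membered cyclic ether.

The forecaster reasoned that the difluoromethyl group would withdraw electrons only inductively and would barely polarize the diene. It argued that the ether tether would give the vinyl group no activation either. The forecaster expected the tether to bring an entropic advantage over an intermolecular case. It also expected the short tether to constrain the approach of the vinyl group. The forecaster concluded that the barrier in free energy would be that of a thermally demanding cycloaddition, and that the entropic term would add to the electronic barrier.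

For the geometry, the forecaster expected both bonds to form at once but unevenly. It reasoned that C7-C4 would lag because it would join two substituted carbons under the constraint of the short tether. The forecaster pictured C6-C2 as the more advanced bond because it would join the two unsubstituted termini. The forecaster judged that both distances would lie between a full bond and van der Waals contact. The transition state should therefore sit midway along the path.

How high is the barrier? Here the level is ωB97X-D/def2-TZVP//B3LYP-D3(BJ)/def2-SVP in the gas phase, energies are told in free energy (harmonic, 1 M) and a barrier is measured from the reactant at its lowest located minimum, save where something else is named. On the geometries optimised at B3LYP-D3(BJ)/def2-SVP, the saddle point's and those of the minima on both sides, the barrier in free energy (harmonic, 1 M) above the reactant at its lowest located minimum in the gas phase comes to 22.6 kcal/mol at B3LYP-D3(BJ)/def2-SVP, 25.4 kcal/mol at M06-2X/6-311+G(d,p), 26.0 kcal/mol at M06-2X/def2-TZVP, 26.2 kcal/mol at ωB97M-V/def2-TZVP and 27.0 kcal/mol at ωB97X-D/def2-TZVP. The blind forecast of 30.0 kcal/mol for the barrier in free energy (harmonic, 1 M) above the reactant at its lowest located minimum at ωB97X-D/def2-TZVP//B3LYP-D3(BJ)/def2-SVP in the gas phase turned out 3.0 kcal/mol too high. Beyond the saddle point the path reaches the product, with a reaction energy of -35.2 kcal/mol at ωB97X-D/def2-TZVP//B3LYP-D3(BJ)/def2-SVP in the gas phase, in free energy (harmonic, 1 M), between the reactant and the product, each at its lowest located minimum.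

What does the saddle point look like? It carries a single imaginary frequency of 431i cm-1, and the path runs in one stage. The ring fusion at the saddle point is trans.

Now the two new bonds, one at a time. The optimised saddle point places a C7-C4 distance of 2.18 Å at the transition state. The forecast of 2.30 Å for C7-C4 turned out 0.12 Å too long, which counts as a hit. The second new bond stands with a C6-C2 distance of 2.36 Å. The forecast of 2.15 Å for C6-C2 turned out 0.21 Å too short. By these distances, the guess that C6-C2 would be the more advanced bond does not hold: C7-C4 is the shorter of the two. For scale, the path ends with a C7-C4 distance of 1.53 Å at the product end of the path and a C6-C2 distance of 1.54 Å.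

How far have the bonds come at the saddle point? The bond orders are of Wiberg's kind, in the IAO basis and the charges are IAO charges, at B3LYP-D3(BJ)/def2-SVP. The new bonds appear as C7-C4 with a bond order of 0.34 at the transition state and C6-C2 with a bond order of 0.32. Inside the diene the calculation has C1-C9 with a bond order of 1.32, C7-C1 with a bond order of 1.44 and C9-C6 with a bond order of 1.57. The vinyl group has C4-C2 with a bond order of 1.55. The two forming bonds have made 33% of their change in bond order on average. The structure has a synchronicity of 0.97 at the transition state. The blind forecast that the transition state would be central does not hold: the saddle point is early.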